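A: Take `N#C[C:5]1=[C:8](C#N)[C@H:2]2[CH2:3][CH2:6][C@@H:4]1[CH:9]=[C:7]2c1ccccc1>>N#C[c:5]1[c:8](C#N)[cH:2][c:7](-c2ccccc2)[cH:9][cH:4]1.[CH2:3]=[CH2:6]`: C2-C3 and C4-C6 are the two bonds that break, and no bond forms between atoms that were unconnected.

B: What do those two bonds hold together in the reactant?

A: C2 and C4 are the bridgeheads of a bicyclic skeleton of eight carbons. Three bridges of two carbons join them: C3 and C6, a saturated methylene pair; C8 and C5, a double bond with a cyano group on each carbon; C7 and C9, a second double bond with a phenyl group on C7.

B: So cutting C2-C3 and C4-C6 releases the methylene pair as one fragment?

A: Yes, and C3-C6 rises to a double bond, so the pair leaves as ethene.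

B: What remains of the skeleton?

A: The other two bridges and the bridgeheads: C2, C8, C5, C4, C9 and C7, a six-membered ring as drawn in the reactant. In the product those six carbons are a benzene ring.

B: Where do the substituents end up?

A: The cyano groups stay on C5 and C8, which are neighbours, and the phenyl group stays on C7. C7 stands opposite C5 in the ring.

B: And the bonds within that ring?

A: C2-C8, C2-C7, C5-C4 and C4-C9 are single as drawn in the reactant, and C8-C5 and C9-C7 are double. In the product all six are bonds of the benzene ring.

B: Does any hydrogen shift between carbons?

A: None does: each carbon keeps the hydrogens it carries in the reactant.

B: So one molecule gives two. What does it cost to cross the saddle point between these two ends?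

A: Each number in a solvent rests on single points at the gas-phase geometries, in electronic energy at B3LYP-D3(BJ)/def2-SVP, and is set against the gas phase; the barrier is counted from the minimum at the reactant end of the path; up to 0.5 kcal/mol counts as about the same. The calculation finds a barrier of 30.8 kcal/mol in the gas phase.

B: In acetonitrile the conductor-like model lowers the barrier by 1.0 kcal/mol and SMD lowers it by 0.2 kcal/mol: the second counts as about the same as in the gas phase.

A: In toluene the conductor-like model lowers the barrier by 0.5 kcal/mol and SMD raises it by 0.4 kcal/mol: both count as about the same as in the gas phase.

B: In the conductor-like model the barrier comes out about the same in acetonitrile and in toluene: 0.5 kcal/mol apart.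

A: Charges are IAO charges.

B: The labelled atoms are the eight skeleton carbons, C2 to C9: at them C2-C3 and C4-C6 break, C3-C6 rises to a double bond, and C2-C8, C2-C7, C5-C4, C4-C9, C8-C5 and C9-C7 are the ring bonds that change their bond order.

A: The labelled atoms bear about as much charge, whatever its sign, at the transition state as at the reactant end of the path. In every 100 steps computed alike whose labelled atoms bear about as much charge, signs aside, at the transition state, acetonitrile in the conductor-like model lowers the barrier in 46, raises it in 18 and leaves it about the same in 36: this step belongs to the 46 with the lower barrier; in SMD acetonitrile leaves this step's barrier about the same.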